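Question: in `N/[CH:9]=[C:6](\N)C[O:8][CH:7]=O>>N[C@@H:9]([CH:7]=O)[C@@:6]1(N)C[O:8]1`, where C7-C9 and C6-O8 have to be made and C7-O8 has to be broken, what happens at the reacting atoms, and what barrier does the step carry?

The class of this step gathers steps that start from one molecule, drawn from a public data set and recomputed alike, in each of which, as here, a carbon-carbon bond forms, a carbon-oxygen bond forms, a carbon-oxygen bond breaks and a carbon-carbon double bond becomes a single bond. Membership goes by the changing bonds and by which of them share an atom, not by what else the molecule bears; the largest member has 10 non-hydrogen atoms.

The reactant is a formate ester. Its carbon-carbon double bond joins C9 and C6, and each of these carbons carries an amino group. C9 also carries one hydrogen, and C6 carries a methylene group, whose carbon is bonded to O8. O8 is the ester oxygen, singly bonded to C7. C7 is the formyl carbon, with its own hydrogen and a doubly bonded oxygen. At the saddle point C6, C9, C7 and O8 form a ring of four atoms. C6-C9 drops to a single bond in the same step. The product is an epoxide: its new ring has three members, namely C6, O8 and the methylene carbon. C6 now bears O8, its amino group, the methylene carbon and C9. C9 now bears its amino group, its hydrogen, C6 and the formyl group, whose carbon is C7. Both C6 and C9 are stereocentres as drawn.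

Barriers from the minimum at the reactant end of the path, in electronic energy, in the gas phase, on geometries optimised at B3LYP-D3(BJ)/def2-SVP. Between B3LYP-D3(BJ)/def2-SVP and ωB97M-V/def2-TZVP this step's barrier moves by +0.8 kcal/mol: from 48.5 kcal/mol to 49.3 kcal/mol. Over 125 steps of the class, computed alike, that change has a median of +0.1 kcal/mol; its middle eight tenths run from -1.9 kcal/mol to +3.1 kcal/mol: this step lies inside that span. In the median the class hardly moves, by +0.1 kcal/mol: what matters is the allowance; for a next step computed alike expect the barrier at ωB97M-V/def2-TZVP within 3.0 kcal/mol of its barrier at B3LYP-D3(BJ)/def2-SVP plus the class's median: in the class itself that held for eight of ten or more of the steps. If nothing is added, this step's barrier at B3LYP-D3(BJ)/def2-SVP is 0.8 kcal/mol off the one at ωB97M-V/def2-TZVP; adding the median gives 48.6 kcal/mol and leaves 0.7 kcal/mol: within the allowance. The 125 steps counted include this step.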